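Take the two molecules as drawn and look at what you see on the reacting atoms. In `c1ccc([C:7]#[N+:2][S-:9])cc1` a phenyl ring sits on C7, and next to C7 stands N2, which carries S9. In `c1cc([C:4]#[CH:8])co1` a furan ring sits on C4, and C8 at the end of the triple bond carries one hydrogen. Written out, the step is `c1ccc([C:7]#[N+:2][S-:9])cc1.c1cc([C:4]#[CH:8])co1>>c1ccc(-[c:7]2[n:2][s:9][cH:8][c:4]2-c2ccoc2)cc1`.

As drawn, from left to right, this step is a 1,3-dipolar cycloaddition of a nitrile sulfide to an alkyne.

Which bonds must form? You can read them off: C7-C4 and S9-C8. The ring in the product has five atoms, and the phenyl and furyl groups stand on neighbouring carbons.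

How high should the climb be? The forecaster reasoned that the dipole was a high-energy species with a weak nitrogen-sulfur linkage, so it would react readily. It reasoned that both ring substituents would extend conjugation and that the furyl group would help polarize the alkyne. They should lower the barrier a little.

And where should the step lead? The forecaster argued that two pi bonds would be traded for two new single bonds. It expected the new ring to be aromatic and the starting dipole to be unusually unstable. A carbon-sulfur bond was thought to temper the gain slightly. The forecaster concluded that the reaction energy would be negative.

Now you need a convention before any energy: energies are given in electronic energy at ωB97M-V/def2-TZVP//B3LYP-D3(BJ)/def2-SVP in the gas phase and a barrier is counted from the separated molecules, unless something else is named. What stands at the saddle point? The calculation places it at a barrier of 10.9 kcal/mol above the separated molecules, in electronic energy at ωB97M-V/def2-TZVP//B3LYP-D3(BJ)/def2-SVP in the gas phase. The blind forecast of 13.0 kcal/mol for the barrier in electronic energy above the separated molecules at ωB97M-V/def2-TZVP//B3LYP-D3(BJ)/def2-SVP in the gas phase proved 2.1 kcal/mol too high.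

Does the count have to start from the separated molecules? Take the other zero and you have a barrier of 18.0 kcal/mol above the complex of the two partners, in electronic energy at ωB97M-V/def2-TZVP//B3LYP-D3(BJ)/def2-SVP in the gas phase. The distance between the two zeros has a figure of its own: counted from the complex of the two partners the barrier in electronic energy at B3LYP-D3(BJ)/def2-SVP in the gas phase is 8.6 kcal/mol higher than counted from the separated molecules. Keep basis-set superposition in mind: with a double-zeta basis, partners that sit close use each other's basis functions, so the complex and the saddle point both come out a few kcal/mol too low relative to the separated molecules.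

Now keep the geometries and change the level. The barrier in electronic energy above the separated molecules in the gas phase, always with the saddle point and the minima on both sides as optimised at B3LYP-D3(BJ)/def2-SVP, comes to 7.4 kcal/mol at B3LYP-D3(BJ)/def2-SVP, 9.8 kcal/mol at B3LYP-D3(BJ)/def2-TZVP, 13.2 kcal/mol at M06-2X/def2-TZVP, 8.6 kcal/mol at PBE0-D3(BJ)/def2-TZVP and 10.9 kcal/mol at ωB97M-V/def2-TZVP. How far does each new level sit from the geometry's own? First, going from B3LYP-D3(BJ)/def2-SVP to B3LYP-D3(BJ)/def2-TZVP//B3LYP-D3(BJ)/def2-SVP, in electronic energy in the gas phase, raises the barrier, counted from the separated molecules, by 2.4 kcal/mol. Then, going from B3LYP-D3(BJ)/def2-SVP to PBE0-D3(BJ)/def2-TZVP//B3LYP-D3(BJ)/def2-SVP, in electronic energy in the gas phase, raises the barrier, counted from the separated molecules, by 1.2 kcal/mol. Finally, going from B3LYP-D3(BJ)/def2-SVP to M06-2X/def2-TZVP//B3LYP-D3(BJ)/def2-SVP, in electronic energy in the gas phase, raises the barrier, counted from the separated molecules, by 5.8 kcal/mol.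

Where does the step lead, then? The path has a reaction energy of -77.8 kcal/mol between the minima at the two ends of the path, in electronic energy at ωB97M-V/def2-TZVP//B3LYP-D3(BJ)/def2-SVP in the gas phase. The same path shows a reaction energy of -68.5 kcal/mol between the minima at the two ends of the path, in electronic energy at B3LYP-D3(BJ)/def2-SVP in the gas phase. The two sides show a reaction energy of -85.0 kcal/mol between the separate, relaxed molecules of the two sides, in electronic energy at ωB97M-V/def2-TZVP//B3LYP-D3(BJ)/def2-SVP in the gas phase. The blind forecast of -72.0 kcal/mol for the reaction energy in electronic energy between the separate, relaxed molecules of the two sides at ωB97M-V/def2-TZVP//B3LYP-D3(BJ)/def2-SVP in the gas phase proved 13.0 kcal/mol too high.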